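`C[C@@:6]1(c2ncco2)[CH2:2][C:7](=O)[O:4]1`

The bonds in question are C2-C7 and C6-O4, in `C[C@@:6]1(c2ncco2)[CH2:2][C:7](=O)[O:4]1>>C[C:6](c1ncco1)=[CH2:2].O=[C:7]=[O:4]`.

As drawn, from left to right, this step is a loss of carbon dioxide from a beta-lactone ([2+2] cycloreversion to an alkene).

What is the molecule on the left? In `C[C@@:6]1(c2ncco2)[CH2:2][C:7](=O)[O:4]1` the ring has four atoms, in the order C6, C2, C7, O4. C7 is the carbonyl carbon of the lactone: it carries a doubly bonded oxygen outside the ring and O4 inside it.

What sits at the reacting atoms? C6 bears a methyl group and an oxazole ring, joined through the oxazole carbon that stands between the ring nitrogen and the ring oxygen, and C6 is a stereocentre as drawn. C2 is a methylene carbon.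

What stands on the right? The first product, `[CH2:2]=[C:6](C)c1ncco1`, is an alkene with its methylene end at C2; C6 is the other alkene carbon, with the methyl group and the oxazole ring on it, and it is drawn with no stereocentre. The second product, `O=[C:7]=[O:4]`, is carbon dioxide, with C7 between O4 and the former carbonyl oxygen.

Which bonds are gone, and which are new? C2-C7 breaks, and C6-O4 breaks. No pair of atoms gains a bond where the ring had none. C2-C6 rises to a double bond, and O4-C7 rises to a double bond.

A reaction energy is the difference between the separate, relaxed molecules of the two sides; the geometries come from B3LYP-D3(BJ)/def2-SVP and stay the same at both levels; electronic energies in the gas phase are used throughout. This step's reaction energy is -13.2 kcal/mol at M06-2X/def2-TZVP and -10.9 kcal/mol at ωB97M-V/def2-TZVP, a shift of +2.3 kcal/mol. In this class, with 172 steps counted, the shift has a median of +1.9 kcal/mol, eight of ten from +1.2 kcal/mol to +2.3 kcal/mol; among those counted, this step lies at the upper end of that span. With a further step of this class in hand, add 1.9 kcal/mol to its reaction energy at M06-2X/def2-TZVP to estimate the one at ωB97M-V/def2-TZVP; the margin is 0.7 kcal/mol, that span's farthest reach from its median; the margin is on the shift between the two levels alone, not on how accurate either level is. Applied to this step, the rule turns -13.2 kcal/mol into -11.3 kcal/mol (plus 1.9 kcal/mol); at ωB97M-V/def2-TZVP the calculation gives -10.9 kcal/mol; the difference, 0.4 kcal/mol, is inside the margin.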